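`O=[C:4]=[CH:5]F.COC[CH:3]=[O:1]>>COC[C@H:3]1[C@@H:5](F)[C:4](=O)[O:1]1`

`C[CH:5]=[C:4]=O.COC[CH:3]=[O:1]>>COC[C@H:3]1[C@@H:5](C)[C:4](=O)[O:1]1`

As drawn, from left to right, either reaction is a [2+2] cycloaddition of a ketene with a carbonyl compound to a beta-lactone.

The aldehyde stays the same in both reactions: methoxyacetaldehyde, with C3 as its carbonyl carbon and O1 as its carbonyl oxygen. The ketene core stays the same too: C4 carries the ketene oxygen and a double bond to C5. In both reactions C5-C3 forms and C4-O1 forms, while C5-C4 drops to a single bond and C3-O1 drops to a single bond. The one change is the group on C5: the fluoro member has a fluorine atom there, in fluoroketene, and the methyl member has a methyl group there, in methylketene. That group sits directly on a carbon that gains a new bond. Each product ring has four atoms, three carbons and one oxygen. The fluoro member gives the beta-lactone with fluorine on the ring carbon next to the carbonyl, and the methyl member gives the one with a methyl group at that place; in each, the methoxymethyl chain stands on the neighbouring ring carbon.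

The level and the medium stay the same throughout: B3LYP-D3(BJ)/def2-SVP, in the gas phase; one set of geometries, from B3LYP-D3(BJ)/def2-SVP, serves both kinds of energy, and the harmonic frequencies come from there too; both members' barriers are counted from the separated molecules; a gap is called only where it is larger than 1.0 kcal/mol; the free energies are for 298.15 K, each molecule taken as an ideal gas at 1 atm; from two separated molecules a barrier in free energy also counts the free motion that is lost when the two move as one at the saddle point, which the electronic energy leaves out.

The barriers in electronic energy are 7.8 kcal/mol for the fluoro member and 19.1 kcal/mol for the methyl member: the two lie 11.3 kcal/mol apart, and the fluoro member has the lower barrier.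

The fluoro member's barrier stands at 22.0 kcal/mol and the methyl member's at 33.0 kcal/mol in free energy: the fluoro member has the lower barrier, by 11.0 kcal/mol.

Between electronic energy and free energy the two barriers move by +14.2 kcal/mol (the fluoro member) and +13.9 kcal/mol (the methyl member); with its sign, as the methyl member's barrier less the fluoro member's, the gap reads +11.3 kcal/mol and then +11.0 kcal/mol: a move of 0.3 kcal/mol.

Over 461 counted pairs, made of 357 reactions of this class, the sizes of the moves have these medians: 14.1 kcal/mol for a barrier, 0.3 kcal/mol for a gap; for eight of ten gaps the move is 0.8 kcal/mol or less; 338 of the pairs have a gap that is called in electronic energy: in free energy the order is kept in 325 of these, turned round in none and too close to call in 13; this pair is among those counted.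

With a further pair of the class in view, take the gap in electronic energy as the estimate of the gap in free energy, usually to within 0.8 kcal/mol; against a gap's 0.3 kcal/mol, a barrier's own median move is 14.1 kcal/mol: twice as much or more; how true the harmonic treatment is lies outside these numbers.

With 0.3 kcal/mol, the move of this pair's gap lies within the allowance of 0.8 kcal/mol; the pair's order holds: the fluoro member has the lower barrier in electronic energy and in free energy.

How often such an estimate holds was counted on some computed cases of the class; for further cases it may hold less often.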